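Every bond stays in place across this step, and start and end carry one and the same drawing. The first case is molecule A, `c1(c(c(C)ccc1)[O:10][c:2]1[c:1](-[c:6]2[cH:8]n(C)c(c3[c:9]2[cH:5]c([nH]3)C(=O)NCC)=O)[cH:4]c(cc1)CO)C`, and the second is molecule B, `c12nc([nH]c1ccc(Cl)n2)Cc1nc2cc[cH:11][c:12]([n:17]2[cH:15]1)-[c:18]1[cH:13]cc(C)c[c:16]1Cl`. The step, each time, is a biaryl-type turn through the plane. At both axes a benzene ring stands on one side, and on the other side stands a six-membered ring fused to a five-membered ring. The source of the energies and structures is OrbMol v2, which is a neural network potential. Each fused system also holds a hydrogen-bearing carbon of the five-membered ring one bond out from a flanking atom, carrying H5 in molecule A and H15 in molecule B. The drawings part at the fused flank: in molecule A that flanking atom is the ring carbon C9, which lies one bond from the axis atom C6, while in molecule B it is the ring nitrogen N17, shared by both fused rings and bonded directly to C12.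

Next to the axis of molecule A, C8 bears a hydrogen, C9 belongs to a fused ring, C4 bears a hydrogen and C2 bears an ether oxygen. The ether oxygen O10 links C2 to a further benzene ring with a methyl group on each carbon beside the oxygen-bearing carbon. In the flat form of molecule A C9 lines up with C4, and C8 with C2. The angle between the two ring planes of molecule A goes from about 45° in the starting form to 1° at the top of the barrier and to about 50° in the final form. The torsion angle C9-C6-C1-C2 of molecule A is -179° at the top of the barrier. Where C9 of molecule A passes C4, the nearest approach is H5···H4 at 1.70 Å, and where C8 of molecule A passes C2, H8···O10 closes to 1.96 Å at the top of the barrier. In the starting form C6-C1 of molecule A is 1.48 Å, at the top of the barrier 1.49 Å, in the final form 1.48 Å. The angle C6-C1-C2 of molecule A reads 126° at the top of the barrier, against 123° in the starting form and 122° in the final form. Barriers start from the starting minimum, in gas-phase electronic energy. The computation gives a barrier of 6.2 kcal/mol for molecule A. A single starting conformer stands behind each barrier. End minus start of molecule A comes to 0.7 kcal/mol, and the two count as level. The potential was built to copy ωB97M-V/def2-TZVPD.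

The benzene ring of molecule B carries a methyl group on the carbon opposite C18. Around C12-C18 of molecule B, N17 belongs to a fused ring, C11 bears a hydrogen, C16 bears a chlorine and C13 bears a hydrogen. Going through the plane brings N17 of molecule B past C13 and C11 past C16. The twist about C12-C18 of molecule B is about 70° in the starting form, 6° at the top of the barrier and about 70° in the final form. At the top of the barrier, where N17 of molecule B meets C13, H15···H13 is down to 1.61 Å. The calculation locates a saddle point 19.9 kcal/mol above the start for molecule B. Each molecule has a single computed transition state here, and more may exist. The end minus the start of molecule B is 0.2 kcal/mol, too little to call one the lower.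

Molecule B has the higher barrier, 13.7 kcal/mol above that of molecule A. Away from the axes, molecule A carries an ethyl amide on its five-membered ring, a methyl group on its ring nitrogen, a carbonyl group in its six-membered ring and a hydroxymethyl group on its benzene ring, while molecule B carries a methylene bridge from its five-membered ring to a further fused ring system bearing a chlorine. These molecules differ in more than the groups next to the axis.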